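`C[N+:4](C)([O-:8])[CH2:2]/[CH:6]=[CH:5]/c1ccoc1`

Groups at the reacting atoms, straight off the drawing: N4 carries two methyl groups and the oxide oxygen O8, C2 is a methylene between N4 and the alkene carbon C6, and C5, the other alkene carbon, bears a furan ring: `C[N+:4](C)([O-:8])[CH2:2]/[CH:6]=[CH:5]/c1ccoc1>>C[N:4](C)[O:8][C@H:5](c1ccoc1)[CH:6]=[CH2:2]`. As drawn, from left to right, this step is a [2,3]-Meisenheimer rearrangement of an allylic amine oxide. The reactant is a dimethyl allyl amine oxide, with a formal plus on N4, a formal minus on O8 and a trans alkene as drawn. The furan ring is five-membered, has one oxygen, and is joined through a carbon with no bond to that oxygen. C5-O8 forms and C2-N4 breaks. C6-C2 rises to a double bond and C5-C6 drops to a single bond, which leaves C2 as the terminal methylene of a vinyl group on C5. The product is a neutral hydroxylamine ether: O8 links N4 to C5, and neither carries a formal charge. C5 is now a stereocentre, drawn as one configuration, holding hydrogen, O8, the furan ring and C6. Nothing was optimised in a solvent model: the gas-phase geometries are kept, and the energy in such a model is computed on them as they are; the level is B3LYP-D3(BJ)/def2-SVP throughout, and the kind of energy is electronic; as its zero a barrier has the reactant at its lowest located minimum. This step's barrier is 11.8 kcal/mol in the gas phase and 14.8 kcal/mol in a conductor-like polarizable continuum model of toluene, a shift of +3.0 kcal/mol with the change of medium. Across the 91 steps counted in this class, the median of the shifts is +2.4 kcal/mol, and +1.1 kcal/mol to +3.1 kcal/mol is the span of eight in ten; this step is one of the counted; it lies within that span. Turning to a further step of this class, add 2.4 kcal/mol to its barrier in the gas phase to estimate the one in the conductor-like model of toluene, in most cases within 1.3 kcal/mol (so far does the span reach from its median); the margin is as wide as the shift scatters in the class and says nothing of a model's accuracy; with 1.3 kcal/mol of margin on 2.4 kcal/mol, eight cases of ten share the sign of the shift, while its size runs from +1.1 kcal/mol to +3.1 kcal/mol: which way is settled, how far is not. Carried out on this step, the rule gives 11.8 kcal/mol plus 2.4 kcal/mol, that is 14.2 kcal/mol; computed in the conductor-like model of toluene, the barrier is 14.8 kcal/mol; the gap, 0.6 kcal/mol, lies inside the margin; with nothing added the gap would be 3.0 kcal/mol.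

How often such an estimate holds was counted on some computed cases of the class; for further cases it may hold less often.

With the geometries unchanged, a better level, ωB97M-V/def2-TZVP, gives this step a gas-phase barrier of 23.6 kcal/mol.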